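The bond that forms in `COC(OC)/[N:4]=[CH:9]/[N:8](C)[C:6](C)=O>>COC(OC)[N:4](/[CH:9]=[N:8]/C)[C:6](C)=O` is C6-N4, and the bond that breaks is C6-N8. The step drawn here, read from left to right, is a 1,3-shift of an acyl group between the two nitrogens of an amidine. The reactant is an uncharged open chain whose amidine unit runs N4, C9, N8. N4 carries a double bond to C9 and a single bond to a dimethoxymethyl group, whose carbon bears two methoxy groups and one hydrogen. C9 stands between the two nitrogens and bears one hydrogen. N8 has three single bonds: to C9, to a methyl group and to C6. C6 is the carbonyl carbon of an acetyl group, with a double bond to its oxygen and a single bond to a methyl group. The acetyl group is attached to the amidine unit through C6 alone. In the product, N4 bears three single bonds: to the acetyl group through C6, to the dimethoxymethyl group and to C9. N8-C9 rises to a double bond, C9-N4 drops to a single bond, and N8 bears that double bond and its methyl group. In this class one molecule passes through the saddle point; its barriers here are measured from the reactant at its lowest located minimum, at B3LYP-D3(BJ)/def2-SVP, on that level's own geometries and harmonic frequencies, the gas ideal at 1 atm, 298.15 K. A Gibbs free energy of activation adds to the electronic barrier the changes in zero-point energy, thermal enthalpy and, times minus the temperature, entropy. This step's barrier goes from 39.0 kcal/mol in electronic energy to 37.8 kcal/mol in free energy: by -1.2 kcal/mol. 78 steps counted for the class: a median correction of -1.4 kcal/mol, four in five between -2.2 kcal/mol and -0.6 kcal/mol; this step's correction lies inside that range. To estimate a further step of this class, take 1.4 kcal/mol off its electronic barrier and expect to be within 0.8 kcal/mol, as for at least four in five counted steps. Here: 37.6 kcal/mol with the median correction, 37.8 kcal/mol by the calculation: 0.2 kcal/mol apart, inside the margin.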